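As drawn, the diene `[CH2:1]=[CH:6]/[CH:9]=[CH:4]/Br` carries a bromine on one terminal carbon, C4, and its other terminal carbon, C1, is a methylene end. Its partner in the dimethylcarbamoyl member is the aldehyde `CN(C)C(=O)C[CH:5]=[O:7]`, and in the 4-pyridyl member the aldehyde `[O:7]=[CH:5]Cc1ccncc1`. In each aldehyde the carbonyl carbon C5 is bonded to a methylene group, and that methylene carries the varied group. The change thus sits on the atom next to C5, one bond away from the reacting carbonyl. The reaction of the dimethylcarbamoyl member is drawn as `Br/[CH:4]=[CH:9]/[CH:6]=[CH2:1].CN(C)C(=O)C[CH:5]=[O:7]>>CN(C)C(=O)C[C@@H:5]1[CH2:1][CH:6]=[CH:9][C@H:4](Br)[O:7]1`. Two bonds form, C1-C5 and C4-O7, and the product holds a ring of six atoms in which C4 bears the bromine and is joined to the ring oxygen O7. In that ring C6-C9 rises to a double bond, and C1-C6, C4-C9 and C5-O7 drop to single bonds.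

The forecaster reasoned that the amide group would pull electrons through the methylene and sharpen the electrophilicity of C5. It reasoned that the group's large dipole and its carbonyl oxygen could also stabilise the polarised transition state electrostatically. The forecaster expected the 4-pyridyl ring to exert a weaker inductive pull and to align its dipole less well with the forming carbon-oxygen bond. The forecaster concluded that the dimethylcarbamoyl member would have the lower barrier. It expected the separation of the substituent by one carbon from the reacting carbonyl to limit the gap between the two.

What follows is electronic energy at ωB97M-V/def2-TZVP on geometries from B3LYP-D3(BJ)/def2-SVP in the gas phase, with each barrier counted from the separated molecules, wherever nothing else is named. On the ordering of the two members, the blind forecast that the dimethylcarbamoyl member would have the lower barrier does not hold: the barrier in electronic energy above the separated molecules at ωB97M-V/def2-TZVP//B3LYP-D3(BJ)/def2-SVP in the gas phase for the dimethylcarbamoyl member, 23.9 kcal/mol, is higher than that for the 4-pyridyl member, 22.3 kcal/mol. As to the gap, the blind forecast of 1.5 kcal/mol for the gap by which the dimethylcarbamoyl member would lie below the other, both barriers taken in electronic energy above the separated molecules at ωB97M-V/def2-TZVP//B3LYP-D3(BJ)/def2-SVP in the gas phase, came out 3.1 kcal/mol too large. In the calculation, the barrier in electronic energy above the separated molecules at ωB97M-V/def2-TZVP//B3LYP-D3(BJ)/def2-SVP in the gas phase of the 4-pyridyl member lies 1.6 kcal/mol below that of the dimethylcarbamoyl member.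

Each member reaches its transition state on an endo path, with the reacting atoms in a ring of six atoms. For what comes now, charges are IAO charges and bond orders are Wiberg bond orders in the IAO basis, at B3LYP-D3(BJ)/def2-SVP. The varied group stands next to C5. The new bond at that carbon is C1-C5. Here C1-C5 at the transition state of the 4-pyridyl member, 1.92 Å, is shorter than that bond at the transition state of the dimethylcarbamoyl member, 1.96 Å. The other new bond, C4-O7, joins the carbonyl oxygen to the carbon that bears the bromine, and C4-O7 at the transition state of the 4-pyridyl member, 2.16 Å, is longer than that bond at the transition state of the dimethylcarbamoyl member, 2.11 Å. Within each structure taken alone, at the transition state of the dimethylcarbamoyl member, C1-C5 is further along than C4-O7, and at the transition state of the 4-pyridyl member, C4-O7 is less advanced than C1-C5. The transition state is early in both members. On the reacting atoms themselves, the two members are about the same in the charge on C1, the charge on C4, the charge on C5 and the charge on O7, all at the transition state.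

At the end of the step, the reaction energy in electronic energy between the separate, relaxed molecules of the two sides at ωB97M-V/def2-TZVP//B3LYP-D3(BJ)/def2-SVP in the gas phase for the dimethylcarbamoyl member, -33.5 kcal/mol, is lower than that for the 4-pyridyl member, -29.6 kcal/mol. Another pair of barriers comes from the geometry calculation itself, where the barrier in electronic energy above the separated molecules at B3LYP-D3(BJ)/def2-SVP in the gas phase for the dimethylcarbamoyl member, 18.8 kcal/mol, is higher than that for the 4-pyridyl member, 15.9 kcal/mol.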